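`C/[N:8]=[N+:9](\C)[N-:2]C(=O)C(F)(F)F.C[Se][CH:1]=[CH2:4]>>C[Se][C@H:1]1[N:2](C(=O)C(F)(F)F)[N:9](C)[N:8](C)[CH2:4]1`

`C/[N:8]=[N+:9](\C)[N-:2]C(=O)C(F)(F)F.C[CH:1]=[CH2:4]>>C[N:8]1[N:9](C)[N:2](C(=O)C(F)(F)F)[C@@H:1](C)[CH2:4]1`

Read from left to right, both reactions drawn here are of one class: each is a 1,3-dipolar cycloaddition of an azimine to an alkene.

The single change between the two structures is the group on C1: a methylseleno group in the methylseleno member, a methyl group in the methyl member. Everything else is shared. The azimine is a chain of three nitrogens. N8 carries a methyl group and is double-bonded to N9, the middle nitrogen, which carries a second methyl group and the formal positive charge. N2, at the other end of the chain, carries the formal negative charge and a trifluoroacetyl group. The partner is a terminal alkene, with C1 double-bonded to the methylene end C4: methyl vinyl selenide in the methylseleno member, propene in the methyl member.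

In both members N8-C4 forms and N2-C1 forms, and no bond breaks. N8-N9 drops to a single bond, and C4-C1 drops to a single bond. The varied group sits directly on C1, an atom that gains a bond, and is attached there through selenium in the methylseleno member and through carbon in the methyl member.

Each product is a saturated five-membered ring of three nitrogens and two carbons, running C1, N2, N9, N8, C4. N2 bears the trifluoroacetyl group, and N9 and N8 each bear a methyl group. C4 is a ring methylene, and C1 keeps its hydrogen and the varied group. The formal charges of the azimine are gone in both products.

The level and the medium stay the same throughout: B3LYP-D3(BJ)/def2-SVP, in the gas phase; no structure is optimised anew for the other kind of energy: geometries and harmonic frequencies are those of B3LYP-D3(BJ)/def2-SVP; no lower barrier is named where the two lie within 1.0 kcal/mol; the zero of both barriers is the separated molecules; a free energy here means 298.15 K and an ideal gas at 1 atm for every molecule; two freely moving molecules have become one body at the saddle point, which trades translation and rotation for vibration, and the free energy counts this trade where the electronic energy does not.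

In electronic energy, the methylseleno member has a barrier of 2.2 kcal/mol and the methyl member one of 5.0 kcal/mol; the gap is 2.8 kcal/mol, and the lower barrier is the methylseleno member's.

In free energy the barrier is 17.4 kcal/mol for the methylseleno member and 20.1 kcal/mol for the methyl member; the methylseleno member's is the lower by 2.7 kcal/mol.

From electronic energy to free energy the methylseleno member's barrier moves by +15.2 kcal/mol and the methyl member's by +15.1 kcal/mol; the methyl member's barrier less the methylseleno member's makes a gap of +2.8 kcal/mol before the change and of +2.7 kcal/mol after, a move of 0.1 kcal/mol.

Over 189 counted pairs, made of 162 reactions of this class, 15.6 kcal/mol is the median size of a barrier's move and 0.5 kcal/mol that of a gap's; eight of ten gaps move by 1.0 kcal/mol or less; among the 117 pairs with a called gap in electronic energy the order is the same in free energy for 98, the other way round for none and too close to call for 19; this pair is one of those counted.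

For a further pair of this class, the gap in electronic energy carries over to free energy as it is, within 1.0 kcal/mol in eight cases of ten; the barriers themselves move at least twice as far: 15.6 kcal/mol in the median against 0.5 kcal/mol; these numbers leave aside how near the harmonic treatment comes to the truth.

For this pair the gap's move is 0.1 kcal/mol: within the 1.0 kcal/mol of eight in ten; and the order stands: the lower barrier is the methylseleno member's in electronic energy and in free energy.

How often such an estimate holds was counted on some computed cases of the class; for further cases it may hold less often.

Outside that comparison, on the same geometries, the more reliable ωB97M-V/def2-TZVP gives electronic barriers of 9.6 kcal/mol for the methylseleno member and 12.1 kcal/mol for the methyl member.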